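The task is to follow the reaction `[H]/N=[C:7](\C)[N:5](C)N.N[CH:8]=[CH2:3]>>[H]/N=[C:7](\C)[C@H:8](N)[CH2:3][N:5](C)N` along its path, from the reactant end to the product end, and to say where the transition state lies and how the bonds change relative to each other.

Start with the groups on the reacting atoms. In `[H]/N=[C:7](\C)[N:5](C)N`, C7 carries a methyl group, a doubly bound nitrogen with its hydrogen, and N5 as its third neighbour. N5 in turn carries a methyl group and an amino group, and its third bond is the one to C7. In `N[CH:8]=[CH2:3]`, C8 carries an amino group and one hydrogen, and C3 is a methylene end with two hydrogens; C8 and C3 are joined by a double bond. In `[H]/N=[C:7](\C)[C@H:8](N)[CH2:3][N:5](C)N`, C7 still carries its methyl group and its doubly bound nitrogen, and its third neighbour is now C8. C8 carries the amino group and one hydrogen, and it is a stereocentre as drawn. C3 now stands between C8 and N5, and N5 has kept its methyl group and its amino group.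

Reading the two sides against each other gives the changes. Two bonds form, C7-C8 and N5-C3. One bond breaks, N5-C7. C8-C3 drops to a single bond. The two carbons of `[CH2:3]=[CH:8]N` end up between C7 and N5. All of this happens in the same step, and the transition state holds C7, C8, C3 and N5 in a ring of four atoms.

Three questions stay open. How far along the stretch of bond change does the transition state lie? How high is it? Do the bonds change together or one after the other?

What follows is electronic energy at B3LYP-D3(BJ)/def2-SVP in the gas phase wherever nothing else is named, with each barrier counted from the complex of the two partners. Here, the charges are IAO charges and the bond orders are of Wiberg's kind, in the IAO basis.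

The place to look is the ring of four atoms on the climb, at the two new bonds C7-C8 and N5-C3 and at the breaking bond N5-C7. In the calculation, at 26% of the stretch of the path in which the bonds change the electronic energy at B3LYP-D3(BJ)/def2-SVP in the gas phase is 63.8 kcal/mol above the complex of the two partners, with C7-C8 at 2.24 Å (bond order 0.20), N5-C3 at 1.94 Å (0.34), N5-C7 at 1.52 Å (0.88).

The next thing to locate is the top of the profile itself. The transition state lies at 33% of the stretch of the path in which the bonds change, and judged by how far the bond changes have come, the transition state is early. The computed profile has a 66.4 kcal/mol barrier in electronic energy above the complex of the two partners at B3LYP-D3(BJ)/def2-SVP in the gas phase. Beside it stands a 66.1 kcal/mol barrier in electronic energy above the complex of the two partners at ωB97M-V/def2-TZVP//B3LYP-D3(BJ)/def2-SVP in the gas phase.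

That leaves the sequence of the bond changes, and the breaking bond is the one to compare with each new bond. The calculation finds that along the path the bonds change in one stage. Along the path N5-C7 lags behind C7-C8, and along the path N5-C7 lags behind N5-C3.

One more look at the same three bonds, near the close of the stretch, shows where the ring stands. On the computed path, at 99% of the stretch of the path in which the bonds change the electronic energy at B3LYP-D3(BJ)/def2-SVP in the gas phase is 18.8 kcal/mol above the complex of the two partners, with C7-C8 at 1.55 Å (bond order 0.94), N5-C3 at 1.45 Å (0.99), N5-C7 at 2.20 Å (0.15). The point at 99% of that stretch is not the path's end: its energy stands 17.5 kcal/mol above the minimum at the product end of the path. The calculation gives a 1.3 kcal/mol reaction energy in electronic energy between the minima at the two ends of the path at B3LYP-D3(BJ)/def2-SVP in the gas phase. For steps of this kind the more reliable ωB97M-V/def2-TZVP puts the reaction energy about 4 kcal/mol lower than B3LYP-D3(BJ)/def2-SVP does, which would make it about -3 kcal/mol for this step. In electronic energy the step is therefore downhill, not uphill.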